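Take the step as drawn, and start with the groups at its reacting atoms: `O=[C:4]1[C@@H:2]2C[C@H](F)[C@@H:5]([CH:9]=[CH:8]2)[O:1]1>>O=[C:4]=[O:1].F[C@H]1C[CH:2]=[CH:8][CH:9]=[CH:5]1`. As drawn, from left to right, this step is a retro-Diels-Alder loss of carbon dioxide from the bicyclic adduct of a 2-pyrone and an alkene. What do you see on the left? You see one molecule, `O=[C:4]1[O:1][C@@H:5]2[CH:9]=[CH:8][C@H:2]1C[C@@H]2F`, and its two bridgehead carbons are C2 and C5, each carrying one hydrogen. Three two-atom bridges link them. The first runs from C2 through the carbonyl carbon C4 to the ring oxygen O1 and on to C5, a cyclic ester. The second is the alkene C8-C9, with C8 on C2 and C9 on C5. The third has a methylene group on C2 and a carbon bearing fluorine on C5, which places the fluorine one carbon away from C5. What stands on the right? You find two molecules. One is carbon dioxide, `O=[C:4]=[O:1]`, made of C4, O1 and the carbonyl oxygen. The other is a fluorinated cyclohexadiene, `F[C@@H]1[CH:5]=[CH:9][CH:8]=[CH:2]C1`, with a six-membered ring. Which bonds are gone? C2-C4 breaks and C5-O1 breaks. And what is new? O1-C4 rises to a double bond, C2-C8 rises to a double bond and C9-C5 rises to a double bond, while C8-C9 drops to a single bond. All energies are electronic energies in the gas phase; the geometries come from B3LYP-D3(BJ)/def2-SVP and stay the same at both levels; each reaction energy is taken between the separate, relaxed molecules of the two sides. This step's reaction energy reads -5.0 kcal/mol at B3LYP-D3(BJ)/def2-SVP and -3.6 kcal/mol at ωB97M-V/def2-TZVP; the shift is +1.4 kcal/mol. In this class, with 384 steps counted, the same change of level shifts the reaction energy by +1.5 kcal/mol in the median, by +0.7 kcal/mol to +2.7 kcal/mol in eight of ten; among those counted, this step lies inside that span. With a further step of this class in hand, the class's rule gives that step's reaction energy at ωB97M-V/def2-TZVP as the one at B3LYP-D3(BJ)/def2-SVP plus 1.5 kcal/mol, usually to within 1.2 kcal/mol (how far that span reaches from its median); what the margin covers is the shift's spread among the counted steps, not the error of either level. On this step: -5.0 kcal/mol plus 1.5 kcal/mol gives -3.5 kcal/mol; at ωB97M-V/def2-TZVP the calculation gives -3.6 kcal/mol; the difference, 0.1 kcal/mol, is inside the margin.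

How often such an estimate holds was counted on some computed cases of the class; for further cases it may hold less often.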